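Reacting atoms in `COC/[N:5]=[CH:1]/[N-:8][N+:6]#[C:2]C>>COC[n:5]1[c:2](C)[n:6][n:8][cH:1]1`, as drawn: C2 carries a methyl group, N5 carries a methoxymethyl group, and C1 carries one hydrogen. The step drawn here, read from left to right, is a ring closure of an N-imidoyl nitrile imine to a 4H-1,2,4-triazole. The reactant is an open chain with a pair of formal charges in the middle: N6 has the plus charge and its neighbour N8 has the minus charge. At one end of the chain, C2 is triple-bonded to N6. At the other end, N5 is double-bonded to C1, and C1 is joined to N8 by a single bond. Only one bond forms: C2-N5, linking the two ends of that chain. The triple bond C2-N6 drops to a double bond, C1-N5 drops to a single bond, and N8-C1 rises to a double bond. New in the product is a neutral five-membered ring: N5 now bears ring bonds to both C1 and C2, and the formal charges are gone. Measured from the reactant at its lowest located minimum, the two barriers share one level, B3LYP-D3(BJ)/def2-SVP, which also gave geometries and harmonic frequencies; the gas counts as ideal, 1 atm, 298.15 K; in this class one molecule passes through the saddle point. Zero-point energy, thermal enthalpy and entropy all change on the way up; the first two changes, and minus the temperature times the third, make the electronic barrier a free energy of activation. This step's barrier: 6.4 kcal/mol in electronic energy, 6.8 kcal/mol in free energy; the correction is +0.4 kcal/mol. A lone molecule gives up neither its translation nor much of its rotation on the way up, so the entropy term stays small: +1.4 kcal/mol. Counted over 33 of the class's steps, the correction has a median of +0.7 kcal/mol; the middle four fifths reach from +0.4 kcal/mol to +1.2 kcal/mol; the step told here lies at the lower end of that range. On a further step of the class add 0.7 kcal/mol to the electronic barrier and keep a margin of 0.5 kcal/mol: that held in at least four of five counted steps. Tried on this step: 6.4 kcal/mol and 0.7 kcal/mol add up to 7.1 kcal/mol; the calculation gives 6.8 kcal/mol: 0.3 kcal/mol off, inside the margin.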